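The step `N[C:7]1([N:8]=[C:2]=O)C[CH2:6]1>>N[C:7]1=[N:8][C:2](=O)[CH2:6]C1` starts from a cyclopropane in which one ring carbon, C7, bears two groups: an amino group and an isocyanate group, attached through its nitrogen N8. The other two ring atoms are methylene carbons, C6 and one unlabelled neighbour, and neither carries a substituent. In the isocyanate group N8 is doubly bonded to C2, and C2 is doubly bonded to its oxygen, which gives C2 two double bonds and no hydrogen. What is called its class here: steps of two public data sets, computed anew, whose bonds form, break and change in order between the same elements and in the same pattern as this one's.

Four bonds change, all of them among the atoms C7, N8, C2 and C6. The ring bond C7-C6 breaks, and the new bond C6-C2 forms. The bond C7-N8, single as drawn, rises to a double bond; N8-C2, double as drawn, drops to a single bond. The other ring bond of C7, to the unlabelled methylene carbon, stays in place, as does the bond between that carbon and C6, and the amino group stays on C7. Reactant and product are isomers, and the hydrogens keep their places: C6 is a methylene carbon on both sides. At the saddle point the reacting atoms form a ring of four atoms. The product `N[C:7]1=[N:8][C:2](=O)[CH2:6]C1` holds a five-membered ring made of C7, N8, C2, C6 and the unlabelled methylene carbon; C7 now bears the amino group and a double bond to N8, and C2 is a ring carbonyl carbon between N8 and C6.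

The geometries come from B3LYP-D3(BJ)/def2-SVP; the barriers, electronic energies in the gas phase, count from the minimum at the reactant end of the path. 38.5 kcal/mol at M06-2X/def2-TZVP, 35.8 kcal/mol at ωB97M-V/def2-TZVP: this step's barrier moves by -2.7 kcal/mol between the two. That move has a median of +0.7 kcal/mol in its class (135 steps computed alike) and runs from -1.7 kcal/mol to +2.5 kcal/mol in eight of ten: this step lies under the lower end of that span. In eight of ten or more of these steps the class's median, added to the barrier at M06-2X/def2-TZVP, gave the barrier at ωB97M-V/def2-TZVP to within 2.4 kcal/mol: on a next step of the class computed alike allow for that much. For this step the sum did not come within the allowance: 39.2 kcal/mol, 3.4 kcal/mol from its barrier at ωB97M-V/def2-TZVP; without the median added the miss is 2.7 kcal/mol; this step is one of the 135 steps counted.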